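`CS[C:9]([O:5][C@H:2](CC=O)[CH2:6]C)=[S:7]>>C/[CH:6]=[CH:2]\CC=O.CS[C:9](=[O:5])[SH:7]`

`COC(=O)CC[C@@H:2]([CH2:6]C)[O:5][C:9](SC)=[S:7]>>COC(=O)CC/[CH:2]=[CH:6]\C.CS[C:9](=[O:5])[SH:7]`

Read from left to right, both reactions drawn here are of one class: each is a Chugaev elimination.

The formyl member and the (methoxycarbonyl)methyl member differ in one group, which stands on the unlabelled methylene carbon bonded to C2: a formyl group in the formyl member, a (methoxycarbonyl)methyl group in the (methoxycarbonyl)methyl member. The changed group is bonded to no reacting atom and stands one carbon away from C2. Each reactant is a methyl xanthate of a secondary alcohol. C2 carries the oxygen O5, which is bonded to the thiocarbonyl carbon C9, and C9 carries the sulfur S7 and a methylthio group. Next to C2 lies C6, the methylene carbon of an ethyl group, and H6 is one of its hydrogens. In both reactions one bond forms, H6-S7, and two break, H6-C6 and C2-O5. The reacting atoms form a ring of six atoms at the transition state. C6-C2 rises to a double bond, O5-C9 rises to a double bond, and C9-S7 drops to a single bond. Each reaction gives an alkene, drawn cis across C6-C2, that still carries its member's group. The second product, the same in both, is a dithiocarbonate in which C9 bears O5, the methylthio group and a thiol sulfur S7 holding the former H6.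

The geometries come from the gas phase for both media; the zero of both barriers is the reactant at its lowest located minimum; all barriers here are electronic energies from one level, B3LYP-D3(BJ)/def2-SVP; at 1.0 kcal/mol or less a gap counts as too close to call. In the gas phase the calculation gives 38.5 kcal/mol for the formyl member and 36.3 kcal/mol for the (methoxycarbonyl)methyl member; the gap is 2.2 kcal/mol, and the lower barrier is the (methoxycarbonyl)methyl member's. The barriers in a conductor-like polarizable continuum model of toluene are 37.4 kcal/mol for the formyl member and 35.5 kcal/mol for the (methoxycarbonyl)methyl member: the (methoxycarbonyl)methyl member has the lower barrier, by 1.9 kcal/mol. Between the gas phase and the conductor-like model of toluene the two barriers move by -1.1 kcal/mol (the formyl member) and -0.8 kcal/mol (the (methoxycarbonyl)methyl member); the (methoxycarbonyl)methyl member's barrier less the formyl member's makes a gap of -2.2 kcal/mol before the change and of -1.9 kcal/mol after, a move of 0.3 kcal/mol. Over 119 counted pairs, made of 134 reactions of this class, by size, the median move is 0.8 kcal/mol for a barrier and 0.3 kcal/mol for a gap, and eight gaps of ten move by 0.6 kcal/mol or less; where the gap is called in the gas phase, in 86 pairs, the order holds in the conductor-like model of toluene in 80, turns in none and is too close to call in 6; this pair is among those counted. When a further pair of the class is taken up, carry the gap over from the gas phase to the conductor-like model of toluene unchanged and allow 0.6 kcal/mol, which covers eight cases of ten; against a gap's 0.3 kcal/mol, a barrier's own median move is 0.8 kcal/mol: twice as much or more; these numbers leave aside how near the continuum model comes to the truth. For this pair the gap's move is 0.3 kcal/mol: within the 0.6 kcal/mol that covers eight cases of ten; and the order stands: the lower barrier is the (methoxycarbonyl)methyl member's in the gas phase and in the conductor-like model of toluene.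

How often such an estimate holds was counted on some computed cases of the class; for further cases it may hold less often.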